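In `O=[C:5](O)[C:3](O)(O)[CH2:2][OH:6]>>O[C:3](O)=[CH2:2].O=[C:5](O)[OH:6]`, C5-O6 has to be made, and C3-C5 and C2-O6 have to be broken. This step is classed by the bonds that change in it: a carbon-oxygen bond forms, a carbon-carbon bond breaks, a carbon-oxygen bond breaks and a carbon-carbon single bond becomes a double bond; the other members are steps that start from one molecule, taken from two public data sets and computed anew, that share this pattern. For the class it counts which bonds change and which of them share an atom, nothing else in the molecule; no member has more than 10 non-hydrogen atoms. The reactant `O=[C:5](O)[C:3](O)(O)[CH2:2][OH:6]` is an open chain of three carbons, a trihydroxypropanoic acid. C5 is the carbon of the carboxylic acid group, with one doubly bonded oxygen and one hydroxyl group. C3, the middle carbon of the chain, is bonded to C5 and C2 and bears two hydroxyl groups. C2 is a methylene carbon, and its remaining bond goes to O6, the oxygen of a hydroxyl group. C5 and O6 are unbonded in the reactant; they are linked through C3 and C2, and the new bond joins the two ends of that four-atom stretch. At the saddle point the reacting atoms C2, C3, C5 and O6 form a ring of four atoms. The products are two molecules: C3-C2 rises to a double bond in `[CH2:2]=[C:3](O)O`, an ethene whose C3 end bears the two hydroxyl groups and whose C2 end is a methylene end, and C5 bears three oxygens in `O=[C:5](O)[OH:6]`, carbonic acid, with O6 among them as a hydroxyl group. Barriers from the minimum at the reactant end of the path, in electronic energy, in the gas phase, on geometries optimised at B3LYP-D3(BJ)/def2-SVP. The barrier of this step: 74.6 kcal/mol at M06-2X/def2-TZVP; 72.2 kcal/mol at ωB97M-V/def2-TZVP; the move, -2.4 kcal/mol. In its class, 343 steps computed alike, the same change comes to -2.2 kcal/mol in the median and to between -3.1 kcal/mol and -0.5 kcal/mol in eight of ten: this step lies inside that span. Take the barrier at M06-2X/def2-TZVP of a next step computed alike and add the median of its class; the barrier at ωB97M-V/def2-TZVP should lie within 1.7 kcal/mol of that: it held in eight of ten or more of these steps. Left as it stands, this step's 74.6 kcal/mol at M06-2X/def2-TZVP lies 2.4 kcal/mol from its barrier at ωB97M-V/def2-TZVP; the class's median added gives a sum of 72.4 kcal/mol, 0.2 kcal/mol away: within the allowance. This step is itself among the 343 steps counted.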